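We draw an allyl aryl ether: a benzene ring bearing an ethyl group and, on the neighbouring ring carbon, an allyloxy group. The product is a cyclohexadienone with the allyl group on a ring carbon next to the carbonyl group. `CCc1c[cH:9][cH:5][cH:11][c:2]1[O:6][CH2:10][CH:8]=[CH2:7]>>CCC1=C[CH:9]=[CH:5][C@@H:11]([CH2:7][CH:8]=[CH2:10])[C:2]1=[O:6]`. One bond forms, C11-C7, and one bond breaks, O6-C10.

The Wiberg bond orders (IAO basis, at B3LYP-D3(BJ)/def2-SVP) of the bonds that change, each at the reactant end of the path, at the transition state and at the product end: C11-C7 0.00, 0.33, 0.95; O6-C10 0.94, 0.24, 0.00; C2-O6 1.05, 1.46, 1.77; C10-C8 1.02, 1.54, 1.97; C11-C2 1.39, 1.18, 0.96; C8-C7 1.97, 1.43, 1.03; C11-C5 1.42, 1.28, 1.03; C5-C9 1.45, 1.56, 1.81.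

O6-C10 joins the ether oxygen to the methylene carbon of the allyl group, while C11-C7 joins the unsubstituted ring carbon beside the oxygen-bearing carbon to the terminal carbon of the allyl group. In the calculation, of the bonds that form or break, O6-C10, which breaks, has come furthest at the transition state, 74% of its change in bond order, and C11-C7, which forms, least, 35%. C11-C7 makes up 57% of the stretching of the two forming and breaking bonds in the transition state's imaginary mode (330i cm-1): the largest share.

Atom by atom, the IAO charge, at B3LYP-D3(BJ)/def2-SVP, in e at the reactant end of the path, the transition state, the product end: C11 -0.20, -0.16, -0.15; C2 0.19, 0.27, 0.34; O6 -0.34, -0.47, -0.44; C10 -0.04, -0.17, -0.30; C8 -0.13, -0.16, -0.12; C7 -0.29, -0.20, -0.22; C5 -0.13, -0.14, -0.11; C9 -0.16, -0.15, -0.16.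

O6 is the ether oxygen, held between the ring carbon C2 and the allyl methylene carbon C10, and C10 in turn sits next to the vinyl carbon C8. The computed charges show that among the labelled atoms O6 and C10 have become more negative on the way to the transition state, by 0.13 e and 0.13 e, more than any other. Most of the shift in charge on the labelled atoms is done by the transition state. The Wiberg orders of an atom's own changing bonds, summed at the reactant end of the path, then at the transition state, then at the product end: O6 (O6-C10 and C2-O6): 1.99, 1.70, 1.77, with a value at the transition state that is neither its lowest nor its highest by as much as 0.10; C10 (O6-C10 and C10-C8): 1.96, 1.78, 1.97, with its lowest value at the transition state.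

We close at the boat-shaped transition state, where six of the labelled atoms form a ring. For the passage from the allyl ether to the dienone the calculation gives a barrier of 44.1 kcal/mol in electronic energy above the reactant at its lowest located minimum at ωB97M-V/def2-TZVP//B3LYP-D3(BJ)/def2-SVP in the gas phase.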